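A: Look at `C[c:5]1[n:3][n:4][n:7](C2CCCC2)[n:8]1>>C[C:5]#[N+:8][N-:7]C1CCCC1.[N:3]#[N:4]`. The forecaster thought straight away that a strongly stabilised ring would have to give way here.

B: What exactly is drawn?

A: On the left stands a five-membered ring of C5 and the four nitrogens N3, N4, N7 and N8. A methyl group sits on C5, and a cyclopentyl group sits on N7. On the right, N3 and N4 have left as a molecule of their own, while C5, N8 and N7 stay joined in an open chain that keeps both groups. The step drawn here, read from left to right, is a loss of dinitrogen from a 2,5-disubstituted tetrazole to a nitrile imine.

B: Which bonds have to go?

A: C5-N3 and N7-N4 break. Both are bonds of the ring.

B: What did the forecaster make of the energy?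

A: It reasoned that the open chain would be considerably less stable than the ring. It expected the step to cost energy overall, and that should place the transition state close to the products, late on the path. It expected the ring's stabilisation to be lost before the gain from the new triple bond arrived, and it concluded that the climb would be a hard one.

B: And the two breaking bonds?

A: The forecaster reasoned that a nitrogen-nitrogen single bond would be weaker than a carbon-nitrogen bond, and it judged a negative charge on N7 tolerable. N7-N4 should therefore stretch the further of the two at the transition state. The methyl group and the nitrilium character emerging at C5 were thought to support C5-N3, which should stay somewhat shorter.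

B: Then the geometry, one bond at a time. C5-N3?

A: The ring in the calculation has C5-N3 measuring 1.36 Å at the reactant end of the path, and the optimised saddle point has C5-N3 measuring 1.82 Å at the transition state. The forecast of 1.95 Å for C5-N3 came out 0.13 Å too long, which counts as a hit.

B: N7-N4?

A: Here the computed ring has N7-N4 measuring 1.32 Å at the reactant end of the path, and the saddle point has N7-N4 measuring 2.15 Å at the transition state. The forecast of 2.10 Å for N7-N4 came out 0.05 Å too short, which counts as a hit.

B: How far has each bond come by then?

A: By bond order is meant the Wiberg bond order in the IAO basis, by charge the IAO charge, at B3LYP-D3(BJ)/def2-SVP. At the saddle point the calculation finds C5-N3 with a bond order of 0.52 at the transition state and N7-N4 with a bond order of 0.35. C5-N3 has made 62% of its change in bond order, and N7-N4 has made 74% of its change in bond order. The two breaking bonds have made 68% of their change in bond order on average. Alongside stands a synchronicity of 0.92 at the transition state.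

B: And the two bonds that become triple bonds in the products?

A: For those the saddle point has C5-N8 with a bond order of 1.91 at the transition state and N4-N3 with a bond order of 2.49. Along the path the bonds change in one stage. The blind forecast that the transition state would be late holds: the transition state is late.

B: That leaves the energy.

A: Energies are given in electronic energy at ωB97M-V/def2-TZVP//B3LYP-D3(BJ)/def2-SVP in the gas phase, unless something else is named, and a barrier is counted from the minimum at the reactant end of the path. The step carries a 26.3 kcal/mol reaction energy in electronic energy between the minima at the two ends of the path at ωB97M-V/def2-TZVP//B3LYP-D3(BJ)/def2-SVP in the gas phase.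

B: How high is the climb?

A: The calculation arrives at a barrier of 51.4 kcal/mol in electronic energy above the minimum at the reactant end of the path at ωB97M-V/def2-TZVP//B3LYP-D3(BJ)/def2-SVP in the gas phase. The blind forecast of 42.0 kcal/mol for the barrier in electronic energy above the minimum at the reactant end of the path at ωB97M-V/def2-TZVP//B3LYP-D3(BJ)/def2-SVP in the gas phase came out 9.4 kcal/mol too low.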